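Student: How high is the barrier when `C=C(NN)C(C)C=O` falls apart into `C=C=CC` and `NNC=O`, and what does the saddle point look like?

Tutor: Let me take you through a forecast made from the structures alone, and then through the calculation. The forecaster thought at once of a four-membered cyclic transition state. It reasoned that the formyl group would shift from carbon to nitrogen while an allene is expelled. To the forecaster this was a forbidden-looking four-centre process, so a demanding climb was expected.

Here is what the drawn structures say, with labels: `C=[C:9]([NH:4]N)[CH:7](C)[CH:5]=O>>C=[C:9]=[CH:7]C.N[NH:4][CH:5]=O`. In the reactant N4 is bonded to C9, C9 to C7, and C7 to the aldehyde carbon C5. Between reactant and products N4-C5 forms, C7-C5 breaks and N4-C9 breaks. C7-C9 rises to a double bond, so C9 sits in the middle of an allene in the product. The four reacting atoms N4, C5, C7 and C9 make up the ring at the saddle point.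

The forecaster thought that several groups would help somewhat. It reasoned that the lone pair on N4 would prime C9 for its allene role. The amino group on N4 was expected to make that nitrogen keener to attack C5. The methyl group on C7 should, in the forecaster's view, support the new double bond. The forecaster held that the geometric demand of the small ring and the breaking of two sigma bonds would still keep the barrier up.

On the geometry, the forecaster reasoned that the formyl group would have to be largely detached for nitrogen to bond to it, so C7-C5 should be stretched substantially. It expected N4-C9 to be stretched somewhat less, since allene formation was thought to assist that bond. The forecaster pictured both breaking bonds as partly gone and the new bond as partly made, so it judged that the transition state would be central.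

Now the calculation, geometry to begin with. The saddle point shows N4-C5 at 1.52 Å and C7-C5 at 2.12 Å and N4-C9 at 1.93 Å at the transition state. To read these lengths as bonding we need a convention: the bond orders are of Wiberg's kind, in the IAO basis and the charges are IAO charges, at B3LYP-D3(BJ)/def2-SVP on the data set's geometries. The calculation gives N4-C5 with a bond order of 0.85 at the transition state, C7-C5 with a bond order of 0.34 and N4-C9 with a bond order of 0.43. The bond that turns into part of the allene appears as C7-C9 with a bond order of 1.37. On how far each has come: N4-C5 has made 69% of its change in bond order, and C7-C5 has made 65% of its change in bond order. For the third bond, N4-C9 has made 60% of its change in bond order. Over the set, on average the three forming and breaking bonds stand at 65% of their change in bond order.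

Your question about height needs a convention as well: the level is B3LYP-D3/TZVP in the gas phase and the energies are given in electronic energy, unless something else is named; a barrier is counted from the reactant as the data set optimised it on its own. The energies are the RGD1 data set's own, at B3LYP-D3/TZVP; the set assigned the saddle point to this reaction with a trained classifier and reports no path followed from it at a DFT level; bond orders and charges are ours, at B3LYP-D3(BJ)/def2-SVP on the data set's geometries. The calculation gives a barrier of 65.4 kcal/mol in electronic energy at B3LYP-D3/TZVP in the gas phase (above the reactant as the data set optimised it on its own). For the balance between the two sides it gives a reaction energy of 15.2 kcal/mol in electronic energy at B3LYP-D3/TZVP in the gas phase (between the molecules of the two sides, each as the data set optimised it on its own). For the back reaction it gives a reverse barrier of 50.2 kcal/mol in electronic energy at B3LYP-D3/TZVP in the gas phase (above the separate products, each as the data set optimised it on its own).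

What remains is to hold each guess against these values. On the height: the blind forecast of 58.0 kcal/mol for the barrier in electronic energy at B3LYP-D3/TZVP in the gas phase (above the reactant as the data set optimised it on its own) came out 7.4 kcal/mol too low. On the carbon-carbon bond that breaks: the blind forecast of 2.08 Å for C7-C5 at the transition state came out 0.04 Å too short, which counts as a hit. On the carbon-nitrogen bond that breaks: the forecast of 1.95 Å for N4-C9 came out 0.02 Å too long, which counts as a hit. On the position of the saddle point: the blind forecast that the transition state would be central does not hold: the saddle point is late.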